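Take this step, `COC(OC)[CH2:7][C:9]Cl>>COC(OC)/[CH:7]=[CH:9]/Cl`, and start with the bonds you have to make and break: H7-C9 forms and H7-C7 breaks. The step drawn here, read from left to right, is a 1,2-shift of hydrogen in a singlet carbene.

So what exactly are you looking at? Begin with the reactant, `COC([CH2:7][C:9]Cl)OC`, and read it from the left. Two methoxy groups sit on one carbon, and that carbon also carries one hydrogen. Call it the acetal carbon. It is bonded to C7, so C7 is a methylene carbon: it holds H7, a second hydrogen, the acetal carbon and C9.

And C9? As drawn, it has two bonds, one to C7 and one to a chlorine atom, and it carries no hydrogen. This is the carbene centre, and the chlorine atom sits directly on it.

Now turn to the product, `COC(/[CH:7]=[CH:9]/Cl)OC`. What has become of those two carbons? It is an alkene, with C7 and C9 as its two double-bonded carbons. C9 now holds the former H7, the chlorine atom and C7. C7 holds one remaining hydrogen, the acetal carbon and C9. Count the atoms on each side and you find the same set, so reactant and product are isomers.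

Which bonds change, then? One bond forms, H7-C9. One bond breaks, H7-C7. C7-C9 rises to a double bond. H7 is the only atom that changes its partner, and it passes between two carbons that are directly bonded to each other.

What do the reacting atoms bear besides? On C9 there is the chlorine atom, which stays in place from reactant to product. On C7 there is the acetal carbon, which also stays in place, and its two methoxy groups stand one carbon away from C7. Neither methoxy group has a bond that changes in this step, and the hydrogen on the acetal carbon keeps its place too. The second hydrogen on C7 stays on that carbon as well. So you can keep your eye on three atoms alone: H7, C7 and C9.

How far a bond has come means the share that it has made of its change in Wiberg bond order between the path's two ends; energies are electronic, at B3LYP-D3(BJ)/def2-SVP, in the gas phase, counted from the minimum at the reactant end of the path. The step has a barrier of 12.5 kcal/mol and a reaction energy of -61.9 kcal/mol. The saddle point in numbers: H7-C9 1.33 Å (bond order 0.44) and H7-C7 1.30 Å (bond order 0.46). At the saddle point the two forming and breaking bonds have come 46% of their way on the mean; its class, 74 steps computed alike, has a median of 48%, with eight of ten from 38% to 52%: this step lies inside that span. Cut in two at their median reaction energy, -53.6 kcal/mol, these steps part so: the more downhill half has its saddle points at a median of 44%, the other half at 51%: in this class the bonds have come less far at the saddle points of the more downhill steps; this step is of the more downhill half. Three classes computed alike, in the order of their median reaction energies, each with that median and with the median of how far the bonds have come at its saddle points: this step's own class, 74 steps: -53.6 kcal/mol, 48%; 91 steps of the kind a [4+2] cycloaddition of an alpha-oxoketene with a carbonyl compound to a 1,3-dioxin-4-one: -23.1 kcal/mol, 24%; 40 steps of the kind an uncatalysed transfer of two hydrogens from an alcohol to a carbonyl group: +5.8 kcal/mol, 51%. Within 10 points of the median of this step's class: there lie eight of ten or more of its steps, and so much a next step of the class has to allow for; less far the more downhill that next step is.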